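Let us start from the bonds in this drawing: `C[C:6](=[O:1])[C-:5](C)[N+:8]#[C:9]c1ccc(F)cc1>>C[c:6]1[o:1][c:9](-c2ccc(F)cc2)[n:8][c:5]1C`. C9-O1 forms, and it is the one new connection we have to make; no connection between atoms has to break. C5-C6 gains double-bond character. C9-N8 is drawn triple on the left and is a ring bond on the right, and C6-O1 is drawn double on the left and is a ring bond on the right. On the left, C5 carries the formal negative charge and N8 the formal positive charge. The product `Cc1nc(-c2ccc(F)cc2)oc1C` holds a five-membered ring with two methyl groups and a fluorophenyl group. As drawn, from left to right, this step is a ring closure of a C-acyl nitrile ylide to an oxazole.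

How high is the barrier of this step? And what do we mean by the barrier: which kind of energy, counted from which point? Does the number move as we walk from one kind of energy to the next? We have one saddle point on the board and several correct numbers for it. We take them one at a time.

Unless something else is named, barriers are counted from the reactant at its lowest located minimum and given in electronic energy, in the gas phase, at ωB97M-V/def2-TZVP//B3LYP-D3(BJ)/def2-SVP. We begin there, and the step has a barrier of 4.3 kcal/mol at ωB97M-V/def2-TZVP//B3LYP-D3(BJ)/def2-SVP in the gas phase, in electronic energy, above the reactant at its lowest located minimum.

Zero-point energy comes next, and we write a barrier of 3.9 kcal/mol at ωB97M-V/def2-TZVP//B3LYP-D3(BJ)/def2-SVP in the gas phase, in electronic energy with zero-point energy, above the reactant at its lowest located minimum. At B3LYP-D3(BJ)/def2-SVP in the gas phase, electronic energy with zero-point energy in place of electronic energy moves the barrier, counted from the reactant at its lowest located minimum, by 0.4 kcal/mol: the two values count as about the same. Then we turn to enthalpy, with a barrier of 3.5 kcal/mol at ωB97M-V/def2-TZVP//B3LYP-D3(BJ)/def2-SVP in the gas phase, in enthalpy, above the reactant at its lowest located minimum. At B3LYP-D3(BJ)/def2-SVP in the gas phase, enthalpy in place of electronic energy moves the barrier, counted from the reactant at its lowest located minimum, by 0.8 kcal/mol: the two values count as about the same. Free energy is the next line on the board, and the step has a barrier of 4.3 kcal/mol at ωB97M-V/def2-TZVP//B3LYP-D3(BJ)/def2-SVP in the gas phase, in free energy (harmonic, 1 atm), above the reactant at its lowest located minimum.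

What does the treatment of the low modes do? We write a barrier of 4.2 kcal/mol at ωB97M-V/def2-TZVP//B3LYP-D3(BJ)/def2-SVP in the gas phase, in free energy (low modes after Grimme, 1 atm), above the reactant at its lowest located minimum.

That leaves the standard state. A standard state names the concentration or pressure to which every species in a free energy is referred, and for dissolved species the custom is a fixed molar concentration in place of a fixed gas pressure. With that convention, the step has a barrier of 4.3 kcal/mol at ωB97M-V/def2-TZVP//B3LYP-D3(BJ)/def2-SVP in the gas phase, in free energy (harmonic, 1 M), above the reactant at its lowest located minimum. The last line in this column is a barrier of 4.2 kcal/mol at ωB97M-V/def2-TZVP//B3LYP-D3(BJ)/def2-SVP in the gas phase, in free energy (low modes after Grimme, 1 M), above the reactant at its lowest located minimum.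

From where do we count? Our step starts from one molecule, so there is no pair of partners to separate. The path has a starting point of its own, at its reactant end. From there we write a barrier of 1.8 kcal/mol at ωB97M-V/def2-TZVP//B3LYP-D3(BJ)/def2-SVP in the gas phase, in electronic energy, above the minimum at the reactant end of the path.

Where does the step lead? We write down a reaction energy of -45.0 kcal/mol at B3LYP-D3(BJ)/def2-SVP in the gas phase, in electronic energy, between the minima at the two ends of the path. The step has a reaction energy of -53.2 kcal/mol at ωB97M-V/def2-TZVP//B3LYP-D3(BJ)/def2-SVP in the gas phase, in electronic energy, between the minima at the two ends of the path.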